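`O=[C:5]1[CH2:3][C@:7](c2cccc(F)c2)(C(F)(F)F)[O:1]1>>O=[C:5]=[CH2:3].Fc1cccc([C:7](C(F)(F)F)=[O:1])c1`

`CC(=O)OC[C@:7]1(C(F)(F)F)[CH2:3][C:5](=O)[O:1]1>>CC(=O)OC[C:7](C(F)(F)F)=[O:1].O=[C:5]=[CH2:3]`

Taken from left to right as drawn, each of the two reactions is a [2+2] cycloreversion of a beta-lactone to a ketene and a carbonyl compound.

Same core in both reactions: one molecule on the left-hand side, a four-membered lactone ring, and two molecules on the right-hand side. Round the ring, the atoms are O1, the carbonyl carbon C5, the methylene carbon C3 and the fully substituted carbon C7, which is bonded to O1 and so closes the ring. C7 carries a trifluoromethyl group and the one group that varies.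

On the right-hand side stand ketene, built from C3, C5 and the carbonyl oxygen on C5, and a trifluoromethyl ketone, with C7 as its carbonyl carbon and O1 as its carbonyl oxygen. Two ring bonds are gone there: C3-C7 breaks and O1-C5 breaks. C3-C5 rises to a double bond, and C7-O1 rises to a double bond.

The changed group sits on C7 on both sides, directly on an atom whose bonds change. In the 3-fluorophenyl member it is a benzene ring bonded to C7 through one ring carbon, with the fluorine meta to that bond. In the acetoxymethyl member it is a methylene carbon bonded to C7, and that carbon carries the oxygen of an acetate ester. The fluorine and the acetate unit stand further off, on atoms whose bonds stay as drawn. The ketene is identical for the two members; the two ketones differ in this group alone.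

Which member has the lower, that is the more negative, reaction energy is said only for differences above 1.0 kcal/mol; gas phase and electronic energy are common to the four reaction energies; a reaction energy is, for both members, the difference between the separate, relaxed molecules of the two sides, left-hand side subtracted from right-hand side; at neither level is a structure relaxed again: reactants and products stand as optimised at B3LYP-D3(BJ)/def2-SVP.

For the reaction energy at B3LYP/def2-SVP the calculation returns 25.6 kcal/mol for the 3-fluorophenyl member and 31.4 kcal/mol for the acetoxymethyl member; the 3-fluorophenyl member's reaction energy is the lower of the two, by 5.8 kcal/mol.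

The 3-fluorophenyl member has a reaction energy of 31.0 kcal/mol at B3LYP-D3(BJ)/def2-SVP, the acetoxymethyl member one of 36.4 kcal/mol; the difference comes to 5.4 kcal/mol, and the lower value belongs to the 3-fluorophenyl member.

On paper, the acetoxymethyl member's reaction forwards and the 3-fluorophenyl member's backwards add up to an exchange, whose energy is the acetoxymethyl member's reaction energy less the 3-fluorophenyl member's.

The 3-fluorophenyl member's reaction energy shifts by +5.4 kcal/mol between B3LYP/def2-SVP and B3LYP-D3(BJ)/def2-SVP; the acetoxymethyl member's shifts by +5.0 kcal/mol: the difference goes from +5.8 kcal/mol to +5.4 kcal/mol, a change of 0.4 kcal/mol.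

For 170 counted pairs from 138 reactions of the class, one reaction energy shifts by 5.2 kcal/mol and a pair's difference by 0.4 kcal/mol (median sizes); in eight pairs out of ten the difference changes by 0.7 kcal/mol at most; ranking is possible at B3LYP/def2-SVP for 134 pairs: at B3LYP-D3(BJ)/def2-SVP the ranking comes out the same in 130, opposite in none, too close to call in 4; this pair was itself counted for the class.

For a pair of the class that was not counted, no correction is applied: the difference at B3LYP/def2-SVP is taken over at B3LYP-D3(BJ)/def2-SVP, and eight times out of ten that misses by 0.7 kcal/mol or less; the lower member stays the lower in 130 of 134 pairs that can be ranked; for a single reaction energy the median shift is 5.2 kcal/mol: at least twice a difference's 0.4 kcal/mol; the 0.7 kcal/mol reflects how the differences scatter, not how accurate either level is.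

The rule, applied to this pair, misses by 0.4 kcal/mol, within the 0.7 kcal/mol allowed; the ranking is the same both times: the 3-fluorophenyl member lies lower at B3LYP/def2-SVP and at B3LYP-D3(BJ)/def2-SVP.

How often such an estimate holds was counted on some computed cases of the class; for further cases it may hold less often.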